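`C[Si](C)(C)C[C@@:9]1(F)[CH:8]=[CH:1][C:4]1=O`

Fluorine and a trimethylsilylmethyl group sit on C9, an oxygen sits on C4 as a carbonyl group, and C1 and C8 carry one hydrogen each, in the step `C[Si](C)(C)C[C@@:9]1(F)[CH:8]=[CH:1][C:4]1=O>>C[Si](C)(C)C/[C:9](F)=[CH:8]/[CH:1]=[C:4]=O`. As drawn, from left to right, this step is an electrocyclic ring opening of a cyclobutenone to a vinylketene.

What does the reactant look like around its ring? Four carbons make up the ring, in the sequence C9, C8, C1, C4 and back to C9. C1 and C8 are joined by the one double bond of the ring. C4, the carbonyl carbon, has C1 as one ring neighbour and C9 as the other. C9 bears no hydrogen: its four bonds go to C8, C4, fluorine and the methylene carbon of the side chain, and the drawing gives it a defined configuration. Silicon stands on that methylene carbon and carries three methyl groups.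

Which bond breaks? The ring bond C4-C9 breaks, the one that joins the carbonyl carbon to the carbon bearing fluorine. No new bond appears between atoms that were apart in the reactant, and no bond to silicon, fluorine or oxygen is broken.

What becomes of the remaining ring bonds? C4-C1 rises to a double bond. C8-C9 rises to a double bond. C1-C8 drops to a single bond.

What is new in the product? An open chain stands where the ring stood. C4 now bears two double bonds, one to oxygen and one to C1. C9 is no longer a stereocentre: it holds fluorine and the side chain on its double bond to C8, and the drawing places fluorine on the same side of that double bond as C1.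

Barriers from the minimum at the reactant end of the path, in electronic energy, in the gas phase, on geometries optimised at B3LYP-D3(BJ)/def2-SVP. +1.3 kcal/mol: by so much this step's barrier moves from M06-2X/def2-TZVP, 34.5 kcal/mol, to ωB97M-V/def2-TZVP, 35.8 kcal/mol. The 91 steps of its class computed alike show +0.9 kcal/mol in the median for that change, eight of ten between +0.6 kcal/mol and +1.5 kcal/mol: this step lies inside that span. A next step of this class computed alike: its barrier at M06-2X/def2-TZVP plus the class's median, give or take 0.6 kcal/mol, is what to expect at ωB97M-V/def2-TZVP: it held in eight of ten or more of these steps. Held against this step: the sum, 35.4 kcal/mol, lies 0.4 kcal/mol from the barrier at ωB97M-V/def2-TZVP, 35.8 kcal/mol: inside the allowance.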